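At the saddle point of `N#CC[N:8]=[N+:6]=[N-:5].Clc1ccc(C[C:4]#[CH:2])cc1>>N#CC[n:8]1[n:6][n:5][cH:2][c:4]1Cc1ccc(Cl)cc1`, the reacting atoms form a ring of five atoms: N8, N6, N5, C2 and C4.

The azide carries the cyanomethyl group on N8, with N6 in the middle of its chain and N5 at the other end. The alkyne has a terminal C2 that bears a hydrogen, and C4 bears the chlorobenzyl group. Two bonds form: N8-C4 and N5-C2. In the product the cyanomethyl group stands on N8, the chlorobenzyl group stands on the neighbouring C4, and C2 keeps its hydrogen. As drawn, from left to right, this step is a 1,3-dipolar cycloaddition of an azide to an alkyne.

The saddle point and the minima on both sides were optimised at B3LYP-D3(BJ)/def2-SVP, and every other level here is a single point on those geometries. A barrier for this step is always a barrier at some level. So what is open is plain enough. In which direction does each other level differ from the level of the optimisation, and by how much? And what barrier stands at each level?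

Here the level is B3LYP-D3(BJ)/def2-SVP in the gas phase, energies are told in electronic energy and a barrier is measured from the separated molecules, save where something else is named.

The first single point keeps the same family of functional, changes the basis set and leaves the dispersion term off. Set against B3LYP-D3(BJ)/def2-SVP, B3LYP/6-31G(d)//B3LYP-D3(BJ)/def2-SVP raises the barrier, counted from the separated molecules, by 8.1 kcal/mol; both barriers are in electronic energy in the gas phase. Next the dispersion term is back on, with that same basis set. Set against B3LYP-D3(BJ)/def2-SVP, B3LYP-D3(BJ)/6-31G(d)//B3LYP-D3(BJ)/def2-SVP lowers the barrier, counted from the separated molecules, by 1.5 kcal/mol; both barriers are in electronic energy in the gas phase. Then comes a different basis set, still with the dispersion term. Set against B3LYP-D3(BJ)/def2-SVP, B3LYP-D3(BJ)/def2-TZVP//B3LYP-D3(BJ)/def2-SVP raises the barrier, counted from the separated molecules, by 4.5 kcal/mol; both barriers are in electronic energy in the gas phase. Two other functionals close the list, both on that last basis set. Set against B3LYP-D3(BJ)/def2-SVP, ωB97M-V/def2-TZVP//B3LYP-D3(BJ)/def2-SVP raises the barrier, counted from the separated molecules, by 6.9 kcal/mol; both barriers are in electronic energy in the gas phase. The final change of level is the second of these. Set against B3LYP-D3(BJ)/def2-SVP, ωB97X-D/def2-TZVP//B3LYP-D3(BJ)/def2-SVP raises the barrier, counted from the separated molecules, by 8.8 kcal/mol; both barriers are in electronic energy in the gas phase.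

Now the barriers themselves, starting from the level of the optimisation and keeping the same order. With the saddle point and the minima on both sides kept as optimised at B3LYP-D3(BJ)/def2-SVP, the barrier in electronic energy above the separated molecules in the gas phase comes to 9.3 kcal/mol at B3LYP-D3(BJ)/def2-SVP, 17.4 kcal/mol at B3LYP/6-31G(d), 7.8 kcal/mol at B3LYP-D3(BJ)/6-31G(d), 13.8 kcal/mol at B3LYP-D3(BJ)/def2-TZVP, 16.2 kcal/mol at ωB97M-V/def2-TZVP and 18.1 kcal/mol at ωB97X-D/def2-TZVP.

The reaction energies come in that order too, from the separate starting molecules to the separate product. The step carries a reaction energy of -78.2 kcal/mol at B3LYP-D3(BJ)/def2-SVP in the gas phase, in electronic energy, between the separate, relaxed molecules of the two sides. Next in the order comes a reaction energy of -70.6 kcal/mol at B3LYP/6-31G(d)//B3LYP-D3(BJ)/def2-SVP in the gas phase, in electronic energy, between the separate, relaxed molecules of the two sides. After that stands a reaction energy of -79.8 kcal/mol at B3LYP-D3(BJ)/6-31G(d)//B3LYP-D3(BJ)/def2-SVP in the gas phase, in electronic energy, between the separate, relaxed molecules of the two sides. Then comes a reaction energy of -69.7 kcal/mol at B3LYP-D3(BJ)/def2-TZVP//B3LYP-D3(BJ)/def2-SVP in the gas phase, in electronic energy, between the separate, relaxed molecules of the two sides. The calculation also has a reaction energy of -77.0 kcal/mol at ωB97M-V/def2-TZVP//B3LYP-D3(BJ)/def2-SVP in the gas phase, in electronic energy, between the separate, relaxed molecules of the two sides. Closing the order stands a reaction energy of -76.4 kcal/mol at ωB97X-D/def2-TZVP//B3LYP-D3(BJ)/def2-SVP in the gas phase, in electronic energy, between the separate, relaxed molecules of the two sides.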